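`CC(=O)c1ccc([C:1]#[C:8][CH2:6][O:7][S:5]C)cc1`

Five atoms make up the ring in which the bonds change at the transition state, and they carry the labels C1, C8, C6, O7 and S5 in `CC(=O)c1ccc([C:1]#[C:8][CH2:6][O:7][S:5]C)cc1>>CC(=O)c1ccc([C:1]([S@@:5](C)=[O:7])=[C:8]=[CH2:6])cc1`. The step drawn here, read from left to right, is a [2,3]-sigmatropic rearrangement of a propargylic sulfenate to an allenyl sulfoxide.

Walk along the chain on the left side. A methyl group is bonded to the sulfur S5, S5 is bonded to the oxygen O7, O7 is bonded to the methylene carbon C6, and C6 is joined to C8 of a triple bond. The other end of that triple bond, C1, carries a benzene ring with an acetyl group on the opposite ring position. On the right side, S5 is bonded to C1 and holds O7 by a double bond, and C1, C8 and C6 form a run of two double bonds. One bond forms and one breaks: C1-S5 is new, and C6-O7 is lost. Three others change as drawn: C8-C6 rises to a double bond, O7-S5 rises to a double bond, and C1-C8 goes from triple to double.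

Before I plan around a step like this, I want a number for it, and the word barrier needs pinning down. How high is the saddle point? Counted from where? How far does the figure move when the method changes, and how far with a solvent around the molecule? And where does the step end in energy?

What follows is electronic energy at ωB97M-V/def2-TZVP on geometries from B3LYP-D3(BJ)/def2-SVP in the gas phase wherever nothing else is named, with each barrier counted from the reactant at its lowest located minimum. For the climb itself, the calculation has a 21.6 kcal/mol barrier in electronic energy above the reactant at its lowest located minimum at ωB97M-V/def2-TZVP//B3LYP-D3(BJ)/def2-SVP in the gas phase.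

The path has a starting point of its own as well. Computed from there, the step shows a 21.6 kcal/mol barrier in electronic energy above the minimum at the reactant end of the path at ωB97M-V/def2-TZVP//B3LYP-D3(BJ)/def2-SVP in the gas phase.

Now to the method. Keeping the structures of the saddle point and of the minima on both sides as B3LYP-D3(BJ)/def2-SVP gave them, the barrier in electronic energy above the reactant at its lowest located minimum in the gas phase is 21.2 kcal/mol at B3LYP-D3(BJ)/def2-SVP, 19.7 kcal/mol at B3LYP-D3(BJ)/6-31G(d), 16.2 kcal/mol at PBE0-D3(BJ)/def2-TZVP, 21.9 kcal/mol at ωB97X-D/def2-TZVP and 21.6 kcal/mol at ωB97M-V/def2-TZVP.

Three of these can also be read as a shift against the method that made the structures. For the first of them, going from B3LYP-D3(BJ)/def2-SVP to B3LYP-D3(BJ)/6-31G(d)//B3LYP-D3(BJ)/def2-SVP, in electronic energy in the gas phase, lowers the barrier, counted from the reactant at its lowest located minimum, by 1.6 kcal/mol. Next, going from B3LYP-D3(BJ)/def2-SVP to PBE0-D3(BJ)/def2-TZVP//B3LYP-D3(BJ)/def2-SVP, in electronic energy in the gas phase, lowers the barrier, counted from the reactant at its lowest located minimum, by 5.0 kcal/mol. For the third, going from B3LYP-D3(BJ)/def2-SVP to ωB97X-D/def2-TZVP//B3LYP-D3(BJ)/def2-SVP, in electronic energy in the gas phase, moves the barrier, counted from the reactant at its lowest located minimum, by 0.7 kcal/mol, which counts as about the same.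

Last comes the solvent. Going from the gas phase to a conductor-like polarizable continuum model of acetonitrile at B3LYP-D3(BJ)/def2-SVP, in electronic energy, moves the barrier, counted from the reactant at its lowest located minimum, by 0.2 kcal/mol, which counts as about the same, and going from the gas phase to the SMD (solvation model based on density) continuum model of acetonitrile at B3LYP-D3(BJ)/def2-SVP, in electronic energy, moves the barrier, counted from the reactant at its lowest located minimum, by 0.2 kcal/mol, which counts as about the same. With a second solvent, going from the gas phase to a conductor-like polarizable continuum model of toluene at B3LYP-D3(BJ)/def2-SVP, in electronic energy, moves the barrier, counted from the reactant at its lowest located minimum, by 0.1 kcal/mol, which counts as about the same, and going from the gas phase to the SMD (solvation model based on density) continuum model of toluene at B3LYP-D3(BJ)/def2-SVP, in electronic energy, moves the barrier, counted from the reactant at its lowest located minimum, by 0.4 kcal/mol, which counts as about the same.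

That leaves the end of the path. The step has a 7.5 kcal/mol reaction energy in electronic energy between the minima at the two ends of the path at B3LYP-D3(BJ)/def2-SVP in the gas phase. It also has a -1.9 kcal/mol reaction energy in electronic energy between the minima at the two ends of the path at ωB97M-V/def2-TZVP//B3LYP-D3(BJ)/def2-SVP in the gas phase.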